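What sits on the reacting atoms of this pair, and next to them? The reaction as drawn is `[CH:8]#[N+:3][NH-:7].c1coc([C:5]#[N:4])n1>>c1coc(-[c:5]2[nH:7][n:3][cH:8][n:4]2)n1`.

The step drawn here, read from left to right, is a 1,3-dipolar cycloaddition of a nitrile imine to a nitrile.

What stands at the ends of the nitrile imine? In `[CH:8]#[N+:3][NH-:7]` a chain of three heavy atoms runs from C8 through N3 to N7. C8 carries one hydrogen and a triple bond to N3. N3, in the middle, carries the formal positive charge. N7 carries one hydrogen and the formal negative charge. Each end of the chain thus bears a hydrogen and no other group.

What stands at the nitrile? In `c1coc([C:5]#[N:4])n1` the cyano group consists of C5 triple-bonded to N4, and N4 is a terminal atom with no substituent. C5 is attached to a five-membered oxazole ring, at the ring carbon between the ring oxygen and the ring nitrogen. The oxazole ring carries no further substituent, and none of its atoms is labelled.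

Which bonds change? Two bonds form, both between the two molecules. C8-N4 joins the carbon end of the chain to the cyano nitrogen. N7-C5 joins the nitrogen end of the chain to the cyano carbon. In a drawing of the product with localised bonds, C8-N3 drops from a triple bond to a double bond, and N4-C5 does the same.

What is new in the product? `[cH:8]1[n:3][nH:7][c:5](-c2ncco2)[n:4]1` contains a new five-membered triazole ring, made up of C5, N7, N3, C8 and N4. C5 now bears the intact oxazole ring, and the formal charges of the chain are gone.

Both barriers are electronic energies in the gas phase, counted from the separated molecules, on geometries from B3LYP-D3(BJ)/def2-SVP. From M06-2X/def2-TZVP to ωB97M-V/def2-TZVP this step's barrier goes from 8.0 kcal/mol to 6.7 kcal/mol: by -1.3 kcal/mol. The class's own record, 32 steps computed alike: a median move of -1.9 kcal/mol, eight of ten from -2.3 kcal/mol to -1.3 kcal/mol: this step lies at the upper edge of that span. The barrier at M06-2X/def2-TZVP with the class's median added came within 0.6 kcal/mol of the barrier at ωB97M-V/def2-TZVP in eight of ten or more of these steps: allow for as much on a next step of the class. This step's own sum, 6.1 kcal/mol, misses its barrier at ωB97M-V/def2-TZVP by 0.6 kcal/mol: within the allowance; with nothing added the two barriers lie 1.3 kcal/mol apart; this step is one of the 32 steps counted.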